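What the forecaster could see was the drawing and the list of bonds that change; what it could not see was any number from the calculation. The drawing is `C[C@@H:3]1[CH:5]=[CH:2][CH2:7][O:6][S@:1]1=O>>C/[CH:3]=[CH:5]/[CH:2]=[CH2:7].O=[S:1]=[O:6]`. On the left stands a ring of six atoms, running from S1 through C3, C5, C2 and C7 to O6 and back to S1. A methyl group stands on C3, and S1 also carries an oxygen outside the ring. C5 and C2 share the carbon-carbon double bond of the ring. On the right the ring is gone: C3-S1 breaks, C7-O6 breaks, C5-C2 drops to a single bond, C3-C5 and C2-C7 rise to double bonds, and O6-S1 rises to a double bond.

The step drawn here, read from left to right, is a retro-hetero-Diels-Alder loss of sulfur dioxide from a sultine to a diene.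

The forecaster reasoned that carbon-sulfur bonds are long and weak. It expected the methyl group on C3 to stabilise a developing partial positive charge there. The forecaster concluded that C3-S1 would be stretched a long way at the transition state, while it expected C7-O6 to be stretched by less. The forecaster thought that gentle heating should be enough to drive sulfur dioxide out of this ring, and it expected a free energy barrier to match. The forecaster judged that both breaking bonds would be stretched at the transition state and that the new double bonds would still be unfinished, so it concluded that the transition state would be central.

Now the optimised structures, beginning at the sulfur end of the ring. The calculation starts from a C3-S1 distance of 1.87 Å at the reactant end of the path and arrives at a C3-S1 distance of 2.35 Å at the transition state. The forecast of 2.60 Å for C3-S1 was 0.25 Å too long.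

The oxygen end of the ring goes from a C7-O6 distance of 1.43 Å at the reactant end of the path to a C7-O6 distance of 1.92 Å at the transition state. The forecast of 2.05 Å for C7-O6 was 0.13 Å too long, which counts as a hit.

What does the transition state look like as a whole? The charges are IAO charges and the bond orders are of Wiberg's kind, in the IAO basis, at B3LYP-D3(BJ)/def2-SVP. The optimised saddle point has a single imaginary frequency of 409i cm-1. C7-O6 makes up 82% of the stretching of the two breaking bonds in the imaginary mode, and C3-S1 makes up 18% of the stretching of the two breaking bonds in the imaginary mode. The ring bonds that break show a C3-S1 bond order of 0.38 at the transition state and a C7-O6 bond order of 0.44. Along the carbon chain the structure shows a C3-C5 bond order of 1.39, a C5-C2 bond order of 1.45 and a C2-C7 bond order of 1.38. The sulfur dioxide unit shows an O6-S1 bond order of 1.10.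

How far have the two breaking bonds come? C3-S1 stands at 56% of its change in bond order, and C7-O6 stands at 55% of its change in bond order. At the transition state, C3-S1 and C7-O6 are about equally far along. The structure has a synchronicity of 0.98 at the transition state. Along the path the bonds change in one stage. The blind forecast that the transition state would be central holds: the transition state is central.

That leaves the energy of the step. Unless something else is named, an energy here is a free energy (harmonic, 1 atm) at ωB97X-D/def2-TZVP on geometries from B3LYP-D3(BJ)/def2-SVP in the gas phase, and a barrier is counted from the minimum at the reactant end of the path. For the overall step the calculation has a -2.7 kcal/mol reaction energy in free energy (harmonic, 1 atm) between the minima at the two ends of the path at ωB97X-D/def2-TZVP//B3LYP-D3(BJ)/def2-SVP in the gas phase.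

Now the climb to the transition state. On the geometries optimised at B3LYP-D3(BJ)/def2-SVP, the saddle point's and those of the minima on both sides, the barrier in free energy (harmonic, 1 atm) above the minimum at the reactant end of the path in the gas phase comes to 18.3 kcal/mol at B3LYP-D3(BJ)/def2-SVP, 24.3 kcal/mol at M06-2X/def2-TZVP, 24.0 kcal/mol at PBE0-D3(BJ)/def2-SVP, 20.0 kcal/mol at PBE0-D3(BJ)/def2-TZVP and 22.6 kcal/mol at ωB97X-D/def2-TZVP. The blind forecast of 27.0 kcal/mol for the barrier in free energy (harmonic, 1 atm) above the minimum at the reactant end of the path at ωB97X-D/def2-TZVP//B3LYP-D3(BJ)/def2-SVP in the gas phase was 4.4 kcal/mol too high.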